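Student: What has to happen for `CCO[C@@H](C)C=O` to close to `C[C@@H]1OCC[C@H]1O` in a single step, and how high is the barrier?

Tutor: Look at the drawn structures, written with labels as `C[C@H](OC[CH3:9])[CH:7]=[O:4]>>C[C@@H]1OC[CH2:9][C@H:7]1[OH:4]`. C7 is the aldehyde carbon, doubly bonded to O4. Its neighbour is a carbon that bears a methyl group and the ether oxygen. On the other side of that oxygen sits an ethyl group, and C9 is its terminal methyl carbon, which carries H9. In the product C9 is bonded to C7, so a ring of five atoms that contains the ether oxygen closes, and O4 has become a hydroxyl oxygen. Two bonds form, C9-C7 and O4-H9. The bond C9-H9 breaks, and C7-O4 drops to a single bond. The reacting atoms C9, H9, O4 and C7 make a ring of four at the transition state.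

What would one say from the structures alone? A forecaster pictured a carbon-hydrogen bond being exchanged across the carbonyl group in a four-centre arrangement. It reasoned that such an exchange is electronically unfavourable and that the hydrogen would have to be shared between carbon and oxygen at a sharply bent angle. It thought the alkyl carbon a hydrogen source with nothing to activate it, and it expected the barrier to be tempered only by a comfortable ring in the product. The forecaster expected C9-H9 to be stretched while C9-C7 would remain long, since it thought that carbon-carbon bonding in a four-centre process would come behind the transfer of the light atom.

Bond orders (Wiberg, IAO basis) and IAO charges are ours, at B3LYP-D3(BJ)/def2-SVP on the geometries of the data set of Grambow, Pattanaik and Green, as is any energy named at that level. The saddle point and the energies at ωB97X-D3/def2-TZVP are that set's own: electronic energies in the gas phase, each side as the set optimised it. The set checked that the motion of the imaginary mode fits the bonds that change, and it reports no path followed down from the saddle point.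

Now the picture at the saddle point. The calculation gives C9-C7 at 1.91 Å and O4-H9 at 1.36 Å and C9-H9 at 1.37 Å at the transition state. For reference, the calculation has C9-H9 at 1.09 Å in the reactant, and then C9-C7 at 1.53 Å in the product. On the carbon-carbon distance: the blind forecast of 2.05 Å for C9-C7 at the transition state was 0.14 Å too long, which counts as a hit. On the carbon-hydrogen distance: the forecast of 1.35 Å for C9-H9 was 0.02 Å too short, which counts as a hit.

How far has each bond come? In bond order, C9-H9 stands at 71% of its change in bond order, and C9-C7 stands at 47% of its change in bond order. On these two bonds: the blind forecast that C9-H9 would be further along than C9-C7 at the transition state holds: at the transition state, C9-C7 is less advanced than C9-H9. For the new bond to oxygen, O4-H9 stands at 25% of its change in bond order at the transition state. Where does that place the saddle point between the two sides? On average the three forming and breaking bonds stand at 48% of their change in bond order, and this is a central transition state. What does H9 look like there? The charges show 0.39 e on H9 at the transition state beside -0.65 e on O4. The vibrational analysis shows a single imaginary frequency of 2010i cm-1.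

Now the energies. The calculation gives a barrier above the reactant that comes to 77.2 kcal/mol. On that height: the blind forecast of 65.0 kcal/mol for the barrier was 12.2 kcal/mol too low. Setting the two sides against each other, the calculation gives a reaction energy of -6.7 kcal/mol. For the way back, ring opening faces a reverse barrier of 84.0 kcal/mol above the product.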